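`C/[N:7]=[CH:9]\N[O:4][C:2](N)=O`

Which of the bonds C2-N7, C9-O4 and C2-O4 have to be made and which broken in `C/[N:7]=[CH:9]\N[O:4][C:2](N)=O>>C[N:7]([C:2](N)=O)[CH:9]1N[O:4]1`? The class of this step gathers steps that start from one molecule, drawn from a public data set and recomputed alike, in each of which, as here, a carbon-nitrogen bond forms, a carbon-oxygen bond forms, a carbon-oxygen bond breaks and a carbon-nitrogen double bond becomes a single bond. Membership goes by the changing bonds and by which of them share an atom, not by what else the molecule bears; the largest member has 9 non-hydrogen atoms.

What is the starting molecule? It is a single open chain with no ring in it. At one end a methyl group sits on N7, and N7 is doubly bonded to C9. C9 carries one hydrogen and a nitrogen that also bears one hydrogen. That nitrogen is bonded to O4, and O4 is bonded to C2. C2 is the carbon of a carbamoyl group at the other end of the chain, carrying a doubly bonded oxygen and an amino group.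

Which bonds change, and between which atoms? C2-O4 breaks and C2-N7 forms, which places the carbamoyl group on N7. C9-O4 forms, which joins O4 to the carbon of the former imine. C9-N7 drops to a single bond.

What is new in the product? In `C[N:7]([C:2](N)=O)[CH:9]1N[O:4]1` a three-membered ring stands where the chain was, made of C9, O4 and the nitrogen that bears one hydrogen. N7 now bears three single bonds, to the methyl group, to C2 and to the ring carbon C9.

Counted from the minimum at the reactant end of the path: electronic energies, gas phase, geometries from B3LYP-D3(BJ)/def2-SVP throughout. This step's barrier reads 79.9 kcal/mol at M06-2X/def2-TZVP and 77.1 kcal/mol at ωB97M-V/def2-TZVP, a move by -2.8 kcal/mol. In its class, 74 steps computed alike, the same change comes to -2.6 kcal/mol in the median and to between -3.7 kcal/mol and -1.8 kcal/mol in eight of ten: this step lies inside that span. Take the barrier at M06-2X/def2-TZVP of a next step computed alike and add the median of its class; the barrier at ωB97M-V/def2-TZVP should lie within 1.1 kcal/mol of that: it held in eight of ten or more of these steps. Taken as it is, this step's barrier at M06-2X/def2-TZVP misses the one at ωB97M-V/def2-TZVP by 2.8 kcal/mol; the class's median added gives a sum of 77.3 kcal/mol, 0.2 kcal/mol away: within the allowance. This step is itself among the 74 steps counted.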